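The bonds to be made and broken are named by the labels in `CC[C@H:2](COC(C)=O)[C:7](=O)[N:6]=[N+:5]=[N-:1]>>CC[C@H:2](COC(C)=O)[N:6]=[C:7]=O.[N:5]#[N:1]`: C2-N6 forms, while C2-C7 and N6-N5 break.

As drawn, from left to right, this step is a Curtius rearrangement.

What is the reactant? It is a single molecule, the acyl azide `CC[C@H:2](COC(C)=O)[C:7](=O)[N:6]=[N+:5]=[N-:1]`, and nothing else takes part. Its carbonyl carbon C7 carries a doubly bonded oxygen and stands between C2 and N6. The azide chain runs N6, N5, N1, with double bonds drawn along it, a formal positive charge on N5 and a formal negative charge on N1.

What sits at C2, the carbon that changes partner? C2 is a stereocentre. It bears a hydrogen, an ethyl group and a methylene group whose oxygen carries an acetyl group, and these three substituents take no part in the bond changes. The fourth position holds C7.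

What becomes of the nitrogen chain? N6-N5 breaks. N5 and N1 leave as the dinitrogen molecule `N#N`, their link now a triple bond, and both formal charges are gone.

What is new in the other product? It is the isocyanate `CC[C@H:2](COC(C)=O)[N:6]=[C:7]=O`. C2-N6 is the new bond, so the fourth position at C2 now holds N6, and the stereo mark at C2 is written the same way on both sides. C7-N6 rises to a double bond, and C7 now bears two double bonds, one to N6 and one to its oxygen, and has no bond to carbon.

Barriers from the reactant at its lowest located minimum, in electronic energy, in the gas phase, on geometries optimised at B3LYP-D3(BJ)/def2-SVP.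

The barrier of this step: 35.2 kcal/mol at B3LYP-D3(BJ)/def2-SVP; 27.2 kcal/mol at ωB97M-V/def2-TZVP; the move, -8.0 kcal/mol.

In its class, 203 steps computed alike, the same change comes to -8.0 kcal/mol in the median and to between -9.1 kcal/mol and -7.2 kcal/mol in eight of ten: this step lies inside that span.

For a next step of this class computed alike: add the class's median to the barrier at B3LYP-D3(BJ)/def2-SVP and allow for 1.1 kcal/mol: so near the sum came to the barrier at ωB97M-V/def2-TZVP in eight of ten or more of these steps.

Tried on this step: 27.2 kcal/mol expected, 27.2 kcal/mol found at ωB97M-V/def2-TZVP: off by 0.0 kcal/mol, inside the allowance.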